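A: Start with what is drawn. The reactant `C#C[C:7]#[C:3][C@H:1]1CO1` has a three-membered ring of two carbons and one oxygen. C1 is a ring carbon, it carries H1, and it is bonded to the alkyne carbon C3. C3 is triply bonded to C7, and C7 carries a terminal ethynyl group.

B: And the product?

A: In `C#C[C-:7]=[CH:3][C:1]1=[O+]C1` the hydrogen sits on the neighbouring carbon. C1-H1 breaks and C3-H1 forms. As drawn, the C3-C7 triple bond drops to a double bond, C7 bears a formal negative charge, and the ring oxygen bears a formal positive charge with a double bond to C1. The reacting atoms C1, C3 and H1 form a ring of three atoms at the transition state.

B: What would one expect from the structures alone?

A: The forecaster reasoned that the hydrogen would have to bridge two neighbouring carbons while the alkyne gives up its linear shape. It thought that the charges would end up apart with nothing nearby to balance them. The forecaster judged that the new carbon-oxygen double bond inside the small ring would add to the cost. The barrier was therefore expected to be very large.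

B: And the position of the saddle point?

A: The forecaster reasoned that the product should lie high above the reactant, so it expected a late transition state with the hydrogen largely handed over.

B: What about the two bonds to hydrogen?

A: The forecaster pictured them as coupled through the bridged arrangement, and it guessed that they would change together. It also expected a single continuous stage with no resting place on the way.

B: Then walk the path. Conventions, please.

A: For the energies, energies are given in electronic energy at B3LYP-D3(BJ)/def2-SVP in the gas phase, unless something else is named, and a barrier is counted from the minimum at the reactant end of the path. For the bonding, by bond order is meant the Wiberg bond order in the IAO basis, by charge the IAO charge.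

B: Where does H1 stand near the start of the stretch?

A: Look at its distances to C1 and C3: 7% into the stretch of the path in which the bonds change, the electronic energy at B3LYP-D3(BJ)/def2-SVP in the gas phase stands at 37.1 kcal/mol above the minimum at the reactant end of the path; C3-H1 is 1.76 Å long (bond order 0.03), C1-H1 is 1.13 Å long (0.82).

B: How high is the top?

A: The calculation gives a barrier of 75.2 kcal/mol in electronic energy above the minimum at the reactant end of the path at B3LYP-D3(BJ)/def2-SVP in the gas phase. With the other functional on the same geometries it gives a barrier of 79.5 kcal/mol in electronic energy above the minimum at the reactant end of the path at ωB97M-V/def2-TZVP//B3LYP-D3(BJ)/def2-SVP in the gas phase.

B: And against the guess?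

A: On the height, the blind forecast of 70.0 kcal/mol for the barrier in electronic energy above the minimum at the reactant end of the path at B3LYP-D3(BJ)/def2-SVP in the gas phase came out 5.2 kcal/mol too low.

B: Where on the stretch does that top lie?

A: According to the calculation, the transition state lies at 48% of the stretch of the path in which the bonds change. On the placement, the blind forecast that the transition state would be late holds: judged by how far the bond changes have come, the transition state is late.

B: Now look beyond the saddle point. Which carbon holds H1 there?

A: The same two distances tell it: 76% into the stretch of the path in which the bonds change, the electronic energy at B3LYP-D3(BJ)/def2-SVP in the gas phase stands at 66.1 kcal/mol above the minimum at the reactant end of the path; C3-H1 is 1.12 Å long (bond order 0.80), C1-H1 is 1.86 Å long (0.08).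

B: Does anything interrupt the path between the two ends?

A: On the shape, the blind forecast that the path would run in one stage holds: the path has a single stage.

B: What do the midpoints of the two bond changes say?

A: For the bond that is made, C3-H1 is half changed at 45% of the stretch of the path in which the bonds change. For the bond that is given up, C1-H1 is half changed at 40% of that stretch.

B: And the sequence?

A: On that question, the blind forecast that the two bonds would change together along the path is left without a verdict here.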